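The question is what happens, bond by bond and at what energy cost, in the step `CC(C)Oc1c[cH:2][cH:7][cH:10][c:9]1[O:1][CH2:3][CH:5]=[CH2:6]>>CC(C)OC1=C[CH:2]=[CH:7][C@H:10]([CH2:6][CH:5]=[CH2:3])[C:9]1=[O:1]`.

The reactant has a six-membered carbon ring with two oxygen groups on neighbouring carbons. O1 sits on ring carbon C9 and carries the allyl chain C3, C5, C6, whose double bond joins C5 and C6. The isopropoxy group stands on the other ring neighbour of C9. C10, also a neighbour of C9, bears one hydrogen, and C6 is the methylene end of the chain. As drawn, C10-C6 forms and O1-C3 breaks. C9-O1 rises to a double bond, C3-C5 rises to a double bond, and C5-C6 drops to a single bond, as does C10-C9.

The step drawn here, read from left to right, is a Claisen-type [3,3]-sigmatropic rearrangement of an allyl vinyl or allyl aryl ether, sulfide or amine.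

The forecaster reasoned that the electrons of the ring would be pushed toward a carbonyl at C9 and O1. It expected this to make the barrier higher than for an aliphatic allyl vinyl ether. The forecaster argued that O1-C3 should change earlier than C10-C6 because donation from the oxygen into the ring should weaken that bond. It also thought that C10 would resist pyramidalization as the new bond formed. The forecaster reasoned that a product less stable than the reactant should pull the transition state toward it, and it concluded that the position would be central. It pictured one concerted event with no hidden intermediate, and it concluded that the path would have a single stage.

What follows is electronic energy at B3LYP-D3(BJ)/def2-SVP in the gas phase wherever nothing else is named, with each barrier counted from the minimum at the reactant end of the path. The bond orders are of Wiberg's kind, in the IAO basis and the charges are IAO charges.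

Take O1-C3 and C10-C6 in the calculation: at 4% of the stretch of the path in which the bonds change the electronic energy at B3LYP-D3(BJ)/def2-SVP in the gas phase is 12.5 kcal/mol above the minimum at the reactant end of the path, with C10-C6 at 2.60 Å (bond order 0.05), O1-C3 at 1.55 Å (0.84).

Where does the transition state lie? The transition state lies at 52% of the stretch of the path in which the bonds change. Read O1-C3 and C10-C6 again at this point: at 52% of the stretch of the path in which the bonds change the electronic energy at B3LYP-D3(BJ)/def2-SVP in the gas phase is 31.4 kcal/mol above the minimum at the reactant end of the path, with C10-C6 at 2.23 Å (bond order 0.36), O1-C3 at 2.14 Å (0.28).

The calculation puts the climb to this point at a barrier of 37.3 kcal/mol in electronic energy above the minimum at the reactant end of the path at ωB97M-V/def2-TZVP//B3LYP-D3(BJ)/def2-SVP in the gas phase, beside a barrier of 31.4 kcal/mol in electronic energy above the minimum at the reactant end of the path at B3LYP-D3(BJ)/def2-SVP in the gas phase. The blind forecast of 33.0 kcal/mol for the barrier in electronic energy above the minimum at the reactant end of the path at B3LYP-D3(BJ)/def2-SVP in the gas phase lies 1.6 kcal/mol over the calculated value and counts as a hit. On the position of this point, the blind forecast that the transition state would be central holds: the two forming and breaking bonds have made 54% of their change in bond order at the transition state, on average: by that measure (under 40% early, over 60% late) it is central; where it lies on the way, in per cent of the stretch, is another measure.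

Do C10-C6 and O1-C3 change together or one after the other? The blind forecast that O1-C3 would change before C10-C6 along the path holds: along the path C10-C6 lags behind O1-C3. O1-C3 is half changed at 37% of the stretch of the path in which the bonds change, while C10-C6 is half changed at 61% of that stretch. The blind forecast that the path would run in one stage holds: the path has a single stage.

The point at 52% of the stretch of the path in which the bonds change is not the path's end: its energy stands 21.1 kcal/mol above the minimum at the product end of the path. The step has a reaction energy in electronic energy between the minima at the two ends of the path at B3LYP-D3(BJ)/def2-SVP in the gas phase that comes to 10.3 kcal/mol.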